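Notes for later, on one sulfilimine step. Start from what is drawn. In `[CH3:2][CH2:1][S@:7](C)=[N:3]C(=O)OCC(=O)OC`, S7 carries a methyl group, an ethyl group attached through C1, and N3. N3 carries a carbonyl group, and the chain beyond that carbonyl ends in a methyl ester. C2 is the outer carbon of the ethyl group and holds H2, so the hydrogen to watch is two carbons out from S7.

The reaction as drawn: `COC(=O)COC(=O)[N:3]=[S@@:7](C)[CH2:1][CH3:2]>>[CH2:2]=[CH2:1].COC(=O)COC(=O)[NH:3][S:7]C`. Reading the labels across the arrow, H2-N3 forms, H2-C2 breaks, C1-S7 breaks, N3-S7 drops to a single bond, and C2-C1 rises to a double bond. The two carbons of the ethyl group leave as the alkene. On the other product, N3 now holds the former H2 and keeps S7, and the methyl group is still on S7.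

The step drawn here, read from left to right, is a syn elimination of a sulfilimine over five centres, the nitrogen taking the beta hydrogen, giving an alkene and a sulfenamide.

The saddle point and the minima on both sides were optimised at B3LYP-D3(BJ)/def2-SVP, and the two other levels here are single points on those structures. What barrier does each level give for this one saddle point? What reaction energy does each level give? By how much does each single-point barrier differ from the barrier at the level of the geometry?

Convention to keep in mind: the level is B3LYP-D3(BJ)/def2-SVP in the gas phase, the energies are given in electronic energy and a barrier is counted from the reactant at its lowest located minimum, unless something else is named. The calculation gives a barrier that comes to 22.3 kcal/mol above the reactant at its lowest located minimum, in electronic energy at B3LYP-D3(BJ)/def2-SVP in the gas phase. One single point supplies a barrier that comes to 34.4 kcal/mol above the reactant at its lowest located minimum, in electronic energy at ωB97M-V/def2-TZVP//B3LYP-D3(BJ)/def2-SVP in the gas phase. The other single point supplies a barrier that comes to 33.1 kcal/mol above the reactant at its lowest located minimum, in electronic energy at ωB97X-D/def2-TZVP//B3LYP-D3(BJ)/def2-SVP in the gas phase.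

Now the two sides of the step, the alkene and the sulfenamide against the reactant. The geometry's level has a -3.9 kcal/mol reaction energy between the separate, relaxed molecules of the two sides, in electronic energy at B3LYP-D3(BJ)/def2-SVP in the gas phase. Next comes a 2.2 kcal/mol reaction energy between the separate, relaxed molecules of the two sides, in electronic energy at ωB97M-V/def2-TZVP//B3LYP-D3(BJ)/def2-SVP in the gas phase. Then comes a 1.5 kcal/mol reaction energy between the separate, relaxed molecules of the two sides, in electronic energy at ωB97X-D/def2-TZVP//B3LYP-D3(BJ)/def2-SVP in the gas phase.

Back to the barrier, for the gap between levels, in the same order as above. Here, with B3LYP-D3(BJ)/def2-SVP as the reference, ωB97M-V/def2-TZVP//B3LYP-D3(BJ)/def2-SVP gives a barrier, counted from the reactant at its lowest located minimum, that is 12.1 kcal/mol higher, in electronic energy in the gas phase. Likewise, with B3LYP-D3(BJ)/def2-SVP as the reference, ωB97X-D/def2-TZVP//B3LYP-D3(BJ)/def2-SVP gives a barrier, counted from the reactant at its lowest located minimum, that is 10.8 kcal/mol higher, in electronic energy in the gas phase.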